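The question is which bonds change in `CC(C)(C)[C:3](=[O:2])[Si:9](C)(C)C>>CC(C)(C)[C:3][O:2][Si:9](C)(C)C`, and how high the barrier of this step stands in two kinds of calculation.

In `CC(C)(C)[C:3](=[O:2])[Si:9](C)(C)C`, C3 is a carbonyl carbon with three neighbours: O2 by a double bond, Si9 by a single bond, and the quaternary carbon of a tert-butyl group by a single bond. Si9 carries three methyl groups besides C3, and the quaternary carbon next to C3 carries three methyl groups of its own. C3 holds no hydrogen, and O2 has C3 as its sole neighbour. The path from Si9 to O2 runs through C3, so these two atoms are two bonds apart.

As drawn, from left to right, this step is a 1,2-shift of silicon from carbon to oxygen in an acylsilane.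

Neither side of the drawing holds a ring or a formal charge, and both sides contain the same atoms, so the two structures are isomers. The carbonyl group is the one multiple bond of the reactant, and the product as drawn has no multiple bond. Three bonds change in the same step, all among C3, O2 and Si9: Si9-C3 breaks, Si9-O2 forms, and C3-O2 drops to a single bond. The tert-butyl group remains on C3 and the three methyl groups remain on Si9, and none of their bonds stands among the changes. The product `CC(C)(C)[C:3][O:2][Si:9](C)(C)C` is a carbene: C3 now bears two bonds, one to the tert-butyl group and one to O2. O2 now bears two single bonds, to C3 and to Si9, and Si9 has oxygen as its fourth neighbour.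

Electronic energies in the gas phase, barriers from the reactant at its lowest located minimum; both levels on geometries from B3LYP-D3(BJ)/def2-SVP.

The barrier of this step: 29.7 kcal/mol at M06-2X/def2-TZVP; 29.2 kcal/mol at ωB97M-V/def2-TZVP; the move, -0.5 kcal/mol.

Over 41 steps of the class, computed alike, that change has a median of -0.2 kcal/mol; its middle eight tenths run from -0.5 kcal/mol to 0.0 kcal/mol: this step lies at the lower edge of that span.

A small median move, -0.2 kcal/mol: what counts on a next step of this class computed alike is the allowance, 0.3 kcal/mol around the barrier at M06-2X/def2-TZVP with the median added: it held in eight of ten or more of these steps.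

For this step the sum is 29.5 kcal/mol and the barrier at ωB97M-V/def2-TZVP 29.2 kcal/mol: 0.3 kcal/mol apart, within the allowance; without the median added the miss is 0.5 kcal/mol; this step is itself among the 41 steps counted.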